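The bonds to be made and broken are read from the atom labels of this reaction: `COC(=O)O[C:1]1=[CH:8][C@H:7](C)[N:3]=[N:5][CH2:6]1>>COC(=O)O[C:1](/[CH:8]=[CH:7]/C)=[CH2:6].[N:3]#[N:5]`. The step drawn here, read from left to right, is a retro-Diels-Alder loss of dinitrogen from a 3,6-dihydropyridazine to a diene. The reactant `COC(=O)O[C:1]1=[CH:8][C@H:7](C)[N:3]=[N:5][CH2:6]1` holds one six-membered ring, whose atoms run C1, C8, C7, N3, N5, C6 and back to C1. This ring contains a carbon-carbon double bond between C1 and C8 and a nitrogen-nitrogen double bond between N3 and N5. C7 and C6 are its two saturated carbons, and each is joined to one of the two nitrogens. C6 is a methylene carbon with two hydrogens. C7 bears one hydrogen and a methyl group and is the stereocentre of the molecule. C8 bears one hydrogen. C1 bears no hydrogen; its substituent is a methyl carbonate group, attached through oxygen. Two single bonds have to go: C7-N3 breaks and C6-N5 breaks. These two cuts detach N3 and N5 from the carbon framework as a separate molecule, and N5-N3 rises to a triple bond. Among the carbons, C7-C8 rises to a double bond, C1-C6 rises to a double bond, and C8-C1 drops to a single bond. No bond forms between atoms that were unconnected in the reactant, so every remaining change is one of order on a bond already present. One molecule thus gives two: dinitrogen `N#N` and the open-chain diene `[CH2:6]=[C:1](/[CH:8]=[CH:7]/C)OC(=O)OC`. The ring is gone, and the new diene has C6 as a terminal methylene, the carbonate on C1 and, on C7, a methyl group trans to C1 across the new double bond, with the stereocentre gone. Both barriers count from the reactant at its lowest located minimum, at B3LYP-D3(BJ)/def2-SVP, with geometries and harmonic frequencies of that level, as an ideal gas at 298.15 K and 1 atm; in this class one molecule passes through the saddle point. From electronic to Gibbs free energy a barrier adds three changes: zero-point energy, thermal enthalpy, and entropy times minus the temperature. This reaction's barrier: 9.1 kcal/mol in electronic energy, 7.0 kcal/mol in free energy; the correction is -2.1 kcal/mol. The entropy term alone comes to -0.4 kcal/mol: a single molecule keeps its translation and nearly all its rotation on the way to the saddle point. Four in five of 337 counted reactions of the class show a correction from -2.3 kcal/mol to -1.3 kcal/mol, median -1.9 kcal/mol; here it lies inside that range. Taking 1.9 kcal/mol off the electronic barrier of each of these reactions gave the one in free energy to within 0.6 kcal/mol in at least four cases in five: the margin to keep. Here: 7.2 kcal/mol with the median correction, 7.0 kcal/mol by the calculation: 0.2 kcal/mol apart, inside the margin.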